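Which groups sit on the reacting atoms of `COC(=O)O[C:6]([CH2:3][CH2:8][CH:1]=[CH2:7])=[CH2:2]`? One group that is not hydrogen stands among them: C6 bears the oxygen of a methyl carbonate group. That oxygen links C6 to the carbonyl carbon of the group, and the methyl group sits on the far oxygen of the carbonate. C6 itself carries no hydrogen.

What lies on either side of C6? On one side stands C2, a methylene end joined to C6 by a double bond. On the other stands C3, a methylene group joined to C6 by a single bond. C3 is joined to C8, a second methylene group, and C8 is joined to C1, which carries one hydrogen. C1 is joined by a double bond to C7, a further methylene end. The six atoms C2, C6, C3, C8, C1 and C7 thus make an open chain with a double bond at each end, and the carbonate group is the sole substituent on that chain.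

What does the step make of this chain? The product is `COC(=O)O[C:6](=[CH2:3])[CH2:2][CH2:7][CH:1]=[CH2:8]`.

The step drawn here, read from left to right, is a Cope rearrangement.

Which sigma bonds change? C7-C2 forms, joining the two methylene ends of the chain. C8-C3 breaks, in the middle of the chain.

What becomes of the double bonds? C1-C8 rises to a double bond, and C3-C6 rises to a double bond. C7-C1 drops to a single bond, and C6-C2 drops to a single bond.

What does the new molecule carry? The carbonate oxygen stays on C6, and C3 is now the methylene end on C6. C2 is now the methylene group on C6, joined to C7, and C7 is joined to C1. C1 still carries its hydrogen and now ends in C8, a methylene end. Without labels the two sides are the same structure, `C=CCCC(=C)OC(=O)OC` and `C=CCCC(=C)OC(=O)OC`: C2 and C3 have traded places, and so have C7 and C8.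

What shape do the reacting atoms take between the two ends? At the saddle point they form a ring of six atoms, a chair.

Counted from the minimum at the reactant end of the path, the energies are electronic, at B3LYP-D3(BJ)/def2-SVP in the gas phase; how far a bond has come is measured by the share made of its change in Wiberg bond order from end to end of the path. The barrier comes to 32.6 kcal/mol, the reaction energy to -0.1 kcal/mol. At the saddle point C7-C2 measures 2.02 Å (bond order 0.52) and C8-C3 measures 2.02 Å (bond order 0.51).

The 509 steps of its class, computed alike, have a median of 49% for how far the two forming and breaking bonds have come at the saddle point, and eight of ten lie between 47% and 53%; here it is 50% on the mean: this step lies inside that span. Halved at the median of their reaction energies, -2.0 kcal/mol, these steps show a median of 48% at the saddle points of the half with the lower reaction energies and of 50% in the other half: in this class the bonds have come less far at the saddle points of the steps with the lower reaction energies; this step is of the half with the higher reaction energies. Three classes computed alike, in the order of their median reaction energies, each with that median and with the median of how far the bonds have come at its saddle points: a 1,3-dipolar cycloaddition of an azide to an alkyne, 145 steps: -66.6 kcal/mol, 22%; a transfer of two hydrogens from an amine borane to an imine, 36 steps: -19.1 kcal/mol, 38%; this step's class, 509 steps: -2.0 kcal/mol, 49%. A next step of this step's class has 4 points to allow for around the class's median: eight of ten or more of its steps keep within that; less far the lower that next step's reaction energy.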